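`C[Si](C)(C)/[CH:8]=[CH:4]/[CH:2]=[CH2:9].N#C[C:6]#[CH:3]>>C[Si](C)(C)[C@H:8]1[CH:4]=[CH:2][CH2:9][C:6](C#N)=[CH:3]1`

`CC/[CH:8]=[CH:4]/[CH:2]=[CH2:9].N#C[C:6]#[CH:3]>>CC[C@H:8]1[CH:4]=[CH:2][CH2:9][C:6](C#N)=[CH:3]1`

The two reactions drawn here belong to one class: read from left to right, each is a Diels-Alder reaction with an alkyne as the dienophile.

A single group separates the two structures: the trimethylsilyl member has a trimethylsilyl group on C8 of its diene, and the ethyl member has an ethyl group on that atom. Each diene is an open chain of four carbons, with double bonds C9-C2 and C4-C8 joined through C2-C4. C9 is an unsubstituted methylene end, and the varied group stands at the opposite end of the chain. The alkyne in both members is cyanoacetylene: C3 carries a hydrogen, C6 carries the cyano group, and C6-C3 is the triple bond. Two bonds form, C9-C6 and C8-C3, and no bond breaks. In the same step, C9-C2 and C4-C8 each drop to a single bond, C2-C4 rises to a double bond, and C6-C3 is a double bond in the product. The varied group stands directly on C8, an atom that gains a bond. Silicon is attached to C8 in the trimethylsilyl member, and a methylene carbon in the ethyl member. Each product is a six-membered carbon ring of C8, C4, C2, C9, C6 and C3, in which C9 is a methylene group, C6 bears the cyano group, and C8 is a stereocentre holding the varied group.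

Each structure is the one optimised at B3LYP-D3(BJ)/def2-SVP, whatever the level of its energy; a gap is called only where it is larger than 1.0 kcal/mol; the kind of energy and the medium stay the same throughout: electronic energy, in the gas phase; for either member a barrier is the height above the separated molecules. At B3LYP/def2-SVP one finds a barrier of 22.9 kcal/mol for the trimethylsilyl member and of 21.0 kcal/mol for the ethyl member; the gap is 1.9 kcal/mol, and the lower barrier is the ethyl member's. At B3LYP-D3(BJ)/def2-SVP the calculation gives 13.6 kcal/mol for the trimethylsilyl member and 13.4 kcal/mol for the ethyl member; with 0.2 kcal/mol between the two, the barriers are too close to call. Between B3LYP/def2-SVP and B3LYP-D3(BJ)/def2-SVP the two barriers move by -9.3 kcal/mol (the trimethylsilyl member) and -7.6 kcal/mol (the ethyl member); the gap between the two, counted as the ethyl member's barrier less the trimethylsilyl member's, changes from -1.9 kcal/mol to -0.2 kcal/mol, by 1.7 kcal/mol. With 215 pairs of 239 reactions of this class counted, the median size of a barrier's move is 8.9 kcal/mol, that of a gap's move 0.4 kcal/mol; 1.2 kcal/mol or less is the move of eight gaps in ten; the order that is called at B3LYP/def2-SVP, in 133 pairs, stands at B3LYP-D3(BJ)/def2-SVP in 114, is turned round in none and is too close to call in 19; this pair is one of those counted. When a further pair of the class is taken up, the gap at B3LYP/def2-SVP carries over to B3LYP-D3(BJ)/def2-SVP as it is, within 1.2 kcal/mol in eight cases of ten; against a gap's 0.4 kcal/mol, a barrier's own median move is 8.9 kcal/mol: twice as much or more; none of these numbers says how accurate either level is. With 1.7 kcal/mol, the move of this pair's gap lies beyond the allowance of 1.2 kcal/mol; the pair's order, called at B3LYP/def2-SVP, comes too close to call at B3LYP-D3(BJ)/def2-SVP.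

How often such an estimate holds was counted on some computed cases of the class; for further cases it may hold less often.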